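`C[SiH:2](C)[CH2:5]/[CH:4]=[CH:8]/c1cccc(C#N)c1`

Start with what you have to make and break: Si2-C8 forms and Si2-C5 breaks. In the same step, C5-C4 rises to a double bond and C4-C8 drops to a single bond. Here are the two reactions, `C[SiH:2](C)[CH2:5]/[CH:4]=[CH:8]/c1cccc(C#N)c1>>C[SiH:2](C)[C@@H:8](c1cccc(C#N)c1)[CH:4]=[CH2:5]` and `CC(C)(C)/[CH:8]=[CH:4]/[CH2:5][SiH:2](C)C>>CC(C)(C)[C@H:8]([SiH:2](C)C)[CH:4]=[CH2:5]`. In both reactants, silicon, with its two methyl groups and its hydrogen, sits on C5, and the double bond joins C4 and C8. In both products, silicon sits on C8, and the double bond joins C5 and C4.

What have we changed? One group, the one on C8: 3-cyanophenyl in one member, tert-butyl in the other. Where does it sit? Directly on a reacting atom, the carbon that receives silicon. That leaves you with two questions. What does this group do to the barrier? And which of the changing bonds at the transition state differ between the members?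

Before any energy, the convention: the level is ωB97M-V/def2-TZVP//B3LYP-D3(BJ)/def2-SVP in the gas phase and the energies are given in electronic energy, unless something else is named; a barrier is counted from the reactant at its lowest located minimum. How high are the barriers, then? Going from the tert-butyl member to the 3-cyanophenyl member lowers the barrier in electronic energy above the reactant at its lowest located minimum at ωB97M-V/def2-TZVP//B3LYP-D3(BJ)/def2-SVP in the gas phase by 2.9 kcal/mol, from 49.9 kcal/mol to 47.0 kcal/mol.

Now look inside each transition state, where the bond orders are of Wiberg's kind, in the IAO basis, at B3LYP-D3(BJ)/def2-SVP. Begin at C8, the atom that carries the group. How far has Si2-C8 come in each member? The two members are about the same in the mean share of their change in bond order that the two forming and breaking bonds have made and the share of its change in bond order that Si2-C8 has made, all at the transition state. Now move to the other end of the silicon's path, at C5. How far has Si2-C5 come? The share of its change in bond order that Si2-C5 has made at the transition state of the 3-cyanophenyl member, 82%, is larger than that at the transition state of the tert-butyl member, 74%.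

Which silicon bond is further along in the tert-butyl member? At the transition state of the tert-butyl member, Si2-C5 is further along than Si2-C8. And in the 3-cyanophenyl member? At the transition state of the 3-cyanophenyl member, Si2-C8 is less advanced than Si2-C5. How evenly do the bonds change? The synchronicity at the transition state of the 3-cyanophenyl member, 0.47, is smaller than that at the transition state of the tert-butyl member, 0.56. Where does the saddle point stand on the path? The transition state is central in both members.

Where does the step end? The reaction energy in electronic energy between the separate, relaxed molecules of the two sides at ωB97M-V/def2-TZVP//B3LYP-D3(BJ)/def2-SVP in the gas phase for the tert-butyl member, 4.0 kcal/mol, and that for the 3-cyanophenyl member, 3.6 kcal/mol, are about the same.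

Finally, how far does the effect on the barrier hang on the level? Set this beside the earlier comparison: the barrier in electronic energy above the reactant at its lowest located minimum at B3LYP-D3(BJ)/def2-SVP in the gas phase for the tert-butyl member, 52.1 kcal/mol, is higher than that for the 3-cyanophenyl member, 47.2 kcal/mol.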